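Four bonds have to change in `C[C:3](=[O:4])/[CH:1]=[CH:5]/O>>C[C:3]1=[CH:1][C@@H:5](O)[O:4]1`: C5-O4, C5-C1, C3-C1 and C3-O4. What changes in this step is this: a carbon-oxygen bond forms, a carbon-carbon single bond becomes a double bond, a carbon-carbon double bond becomes a single bond and a carbon-oxygen double bond becomes a single bond; the class of this step holds steps that start from one molecule, taken from a public data set and computed anew, that share one pattern of such changes with it. Of a structure only the changing bonds, and which of them have an atom in common, decide on membership; 9 non-hydrogen atoms is the largest member's size.

What is the starting molecule? It is an open chain of four carbons, a methyl ketone whose carbonyl carbon C3 carries O4 and a methyl group. C3 is joined by a single bond to C1, and C1 is doubly bonded to C5. C1 bears one hydrogen. C5 bears one hydrogen and a hydroxyl group, drawn trans to C3 across the C5-C1 double bond.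

Where do the changes fall? The reacting stretch runs O4, C3, C1, C5, and its two ends share no bond in the reactant. C5-O4 forms between those ends. Along the stretch, C3-O4 drops to a single bond, C3-C1 rises to a double bond, and C5-C1 drops to a single bond. At the saddle point the reacting atoms form a ring of four atoms.

What is new in the product? A four-membered ring of three carbons and one oxygen has closed. O4 now bears two single bonds to carbon. C5 is now a stereocentre, bearing its hydrogen, its hydroxyl group, O4 and C1.

Electronic energies in the gas phase, barriers from the minimum at the reactant end of the path; both levels on geometries from B3LYP-D3(BJ)/def2-SVP.

-2.5 kcal/mol: by so much this step's barrier moves from M06-2X/def2-TZVP, 40.7 kcal/mol, to ωB97M-V/def2-TZVP, 38.2 kcal/mol. That move has a median of -2.5 kcal/mol in its class (123 steps computed alike) and runs from -3.0 kcal/mol to -2.0 kcal/mol in eight of ten: this step lies inside that span. For a next step computed alike expect the barrier at ωB97M-V/def2-TZVP within 0.5 kcal/mol of its barrier at M06-2X/def2-TZVP plus the class's median: in the class itself that held for eight of ten or more of the steps. If nothing is added, this step's barrier at M06-2X/def2-TZVP is 2.5 kcal/mol off the one at ωB97M-V/def2-TZVP; adding the median gives 38.2 kcal/mol and leaves 0.0 kcal/mol: within the allowance. The 123 steps counted include this step.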